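`C1CCC(/[CH:5]=[CH:1]/[O:7][CH2:4][CH:6]=[CH2:8])C1`

C5-C8 has to form and O7-C4 has to break; those two are the bonds made and lost outright in this step. In the same step C1-O7 rises to a double bond, C4-C6 rises to a double bond, C5-C1 drops to a single bond and C6-C8 drops to a single bond.

Now the molecule, so I can place all of that. The starting material is `C1CCC(/[CH:5]=[CH:1]/[O:7][CH2:4][CH:6]=[CH2:8])C1`, an ether with two carbon arms on O7. On one side sits C1, which carries one hydrogen and is double-bonded to C5. C5 carries one hydrogen and the cyclopentyl group, and the drawing puts that group and O7 on opposite sides of the double bond. On the other side of O7 sits C4, a methylene carbon, joined to C6. C6 carries one hydrogen and is double-bonded to C8, a bare methylene end. The cyclopentyl group is a saturated ring of five carbons, and no bond of that ring changes. It is the one substituent here: every other position on the chain holds hydrogen.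

Counting along the chain C5, C1, O7, C4, C6, C8 gives six atoms, and the new bond joins the two ends of that chain. So at the transition state the reacting atoms form a ring of six atoms, here in the boat shape.

The product is `C1CCC([C@@H:5]([CH2:8][CH:6]=[CH2:4])[CH:1]=[O:7])C1`, an aldehyde. C1 is the aldehyde carbon, with O7 as its oxygen and one hydrogen. C5 stands next to it and keeps the cyclopentyl group, so that ring ends up directly beside the aldehyde carbon. C5 also holds its hydrogen and now bears C8 as well, which makes it a stereocentre with four different groups, drawn with one configuration. From C8 the arm runs on to C6, and C4 is now the methylene end of the alkene. Note for later: the terminal alkene has swapped ends, from C8 in the reactant to C4 in the product.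

54 reactions that we have computed ourselves make up a card of this reaction's class: each, as drawn, a Claisen-type [3,3]-sigmatropic rearrangement of an allyl vinyl or allyl aryl ether, sulfide or amine, each with a path that joins its two ends; all of them are computed here along the path that passes through a boat-shaped saddle point, start from a 1-substituted allyl vinyl ether, and vary in the (E) group on the end carbon of the vinyl part. At ωB97M-V/def2-TZVP//B3LYP-D3(BJ)/def2-SVP in the gas phase, all energies are electronic; a barrier counts from the minimum at the reactant end of the path. The card's median barrier is 36.1 kcal/mol, and eight of ten of its barriers lie between 34.3 kcal/mol and 37.4 kcal/mol. Tried on its own members, each left out in turn, the median of the others misses the calculated barrier by 0.9 kcal/mol on the mean; 94% of these estimates lie within two kcal/mol. Made without this reaction, the estimate is 36.0 kcal/mol. The calculation gives a barrier of 36.8 kcal/mol. That lies inside the span of the card's middle eight tenths. The estimate came out 0.8 kcal/mol too low, a miss about as large as the card's mean error of 0.9 kcal/mol. At the saddle point, for C5-C8 eight of ten of the card's reactions have 2.41 Å to 2.51 Å, the card estimates 2.45 Å, and the calculation gives 2.45 Å; for O7-C4 eight of ten of the card's reactions have 1.98 Å to 2.04 Å, the card estimates 2.01 Å, and the calculation gives 2.00 Å. Judged by how far the bond changes have come, the transition state is central.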